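`CC(C)(C)[N:6]=[N+:3]=[N-:7].FC(F)(F)[C:9]#[CH:1]>>CC(C)(C)[n:6]1[n:3][n:7][cH:1][c:9]1C(F)(F)F`

`c1ccc(C[N:6]=[N+:3]=[N-:7])cc1.FC(F)(F)[C:9]#[CH:1]>>FC(F)(F)[c:9]1[n:6](Cc2ccccc2)[n:3][n:7][cH:1]1`

The two reactions drawn here belong to one class: read from left to right, each is a 1,3-dipolar cycloaddition of an azide to an alkyne.

One thing separates the two drawings: the group on N6 of the azide, tert-butyl in the tert-butyl member and benzyl in the benzyl member. In the tert-butyl member, a carbon bearing three methyl groups is bonded to N6. In the benzyl member, a methylene carbon is bonded to N6, and that methylene carries a phenyl ring. The rest of the azide is the same in both: a chain of three nitrogens, N6, N3 and N7, with N3 drawn with a positive charge and N7 with a negative one. The partner is the same as well, a terminal alkyne whose carbon C9 carries the trifluoromethyl group and whose carbon C1 carries a hydrogen.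

Two bonds form in both reactions: N6-C9 and N7-C1. Neither member breaks a bond outright. C9-C1, a triple bond in the alkyne, stands as a ring bond in the product, and N3-N7 stands as a ring bond too. The changed group sits directly on N6, an atom that gains a bond, and no atom of that group is itself a reacting atom.

Both products are triazoles, with a five-membered ring of three nitrogens and two carbons. Read around the ring, the atoms run N6, N3, N7, C1, C9. In each product the group from the azide stays on N6, the trifluoromethyl group stays on the neighbouring C9, and the hydrogen stays on C1.

Both media use one set of geometries, optimised in the gas phase; a barrier means, for both members, the height above the separated molecules; the barriers are given in electronic energy, all of them at B3LYP-D3(BJ)/def2-SVP; which barrier is the lower is said only for gaps over 1.0 kcal/mol.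

In the gas phase, the tert-butyl member has a barrier of 9.7 kcal/mol and the benzyl member one of 7.8 kcal/mol, a gap of 1.9 kcal/mol with the benzyl member as the lower.

In a conductor-like polarizable continuum model of acetonitrile the calculation gives 11.9 kcal/mol for the tert-butyl member and 10.3 kcal/mol for the benzyl member; the gap is 1.6 kcal/mol, and the lower barrier is the benzyl member's.

The barriers move by +2.2 kcal/mol for the tert-butyl member and by +2.5 kcal/mol for the benzyl member between the gas phase and the conductor-like model of acetonitrile; taken as the benzyl member's barrier less the tert-butyl member's, the gap is -1.9 kcal/mol in the gas phase and -1.6 kcal/mol in the conductor-like model of acetonitrile, a move of 0.3 kcal/mol.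

Across 420 counted pairs of 327 reactions in this class, barriers move by 2.0 kcal/mol in the median, gaps by 0.3 kcal/mol, each taken without its sign; in eight of ten pairs the gap moves by 0.8 kcal/mol at most; counted over the 226 pairs whose gap is called in the gas phase: the same order in the conductor-like model of acetonitrile in 185, the other order in none, too close to call in 41; this pair is one of those counted.

Should a further pair of this class come up, the estimate of the gap in the conductor-like model of acetonitrile is the gap in the gas phase, to within 0.8 kcal/mol in eight cases of ten; a barrier by itself moves by 2.0 kcal/mol in the median, at least twice as far as a gap (0.3 kcal/mol); these numbers are on the change of medium alone, not on how true the continuum model is.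

This pair's gap moves by 0.3 kcal/mol, within the allowance of 0.8 kcal/mol; the benzyl member has the lower barrier in the gas phase and in the conductor-like model of acetonitrile alike: the order holds.

How often such an estimate holds was counted on some computed cases of the class; for further cases it may hold less often.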